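The two partners are `C[C:5](C)=[NH:6]` and `N[CH:8]=[CH2:2]`. In the first, C5 carries two methyl groups and is doubly bonded to N6, which bears one hydrogen. In the second, C8 carries an amino group and one hydrogen and is doubly bonded to the terminal methylene carbon C2. The product `C[C:5]1(C)[NH:6][CH:8](N)[CH2:2]1` is a ring of four atoms, three carbons and one nitrogen. To reach it, C5-C2 forms and N6-C8 forms. C8-C2 drops to a single bond, and C5-N6 drops to a single bond as well. At the transition state the reacting atoms C5, N6, C8 and C2 make up a ring of four atoms.

From the structures alone, the forecaster reasoned that an even closure of two new bonds across two double bonds would be disfavoured, so polarity should steer the path. The forecaster argued that the amino group on C8 would push electron density onto C2, and it reasoned that C5 would be the site to receive it. Attack of C2 on C5 was therefore expected to come first, with negative charge expected on N6 and positive charge expected on C8 next to the amino group. The forecaster pictured N6 bonding to C8 only afterwards, as a second stage of one path with one transition state. The forecaster thought that a neutral imine in a medium without stabilisation for separated charges should make the climb costly. The forecaster inferred from the small ring that the energy release would be limited, so the transition state was expected to lie midway along the path.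

Two conventions are needed for following the path: the level is B3LYP-D3(BJ)/def2-SVP in the gas phase and the energies are given in electronic energy, unless something else is named; a barrier is counted from the complex of the two partners; and bond orders are Wiberg bond orders in the IAO basis. The place to look is the pair of contacts that close the ring, starting at the reactant end of the stretch. In the calculation, 2% into the stretch of the path in which the bonds change, the electronic energy at B3LYP-D3(BJ)/def2-SVP in the gas phase stands at 37.8 kcal/mol above the complex of the two partners; C5-C2 is 2.26 Å long (bond order 0.09), N6-C8 is 2.40 Å long (0.02). The next question is where the top of the profile lies. According to the computed path, the transition state comes at 34% of the stretch of the path in which the bonds change. At that top the calculation finds a barrier of 59.9 kcal/mol in electronic energy above the complex of the two partners at B3LYP-D3(BJ)/def2-SVP in the gas phase. On the same geometry a second functional yields a barrier of 58.7 kcal/mol in electronic energy above the complex of the two partners at ωB97M-V/def2-TZVP//B3LYP-D3(BJ)/def2-SVP in the gas phase. As for the height, the blind forecast of 32.0 kcal/mol for the barrier in electronic energy above the complex of the two partners at B3LYP-D3(BJ)/def2-SVP in the gas phase came out 27.9 kcal/mol too low. The blind forecast that the transition state would be central does not hold: judged by how far the bond changes have come, the transition state is early.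

How do the two new bonds progress along the stretch? For the carbon-carbon contact, C5-C2 is half changed at 35% of the stretch of the path in which the bonds change. For the nitrogen-carbon contact, N6-C8 is half changed at 46% of that stretch. Turning to the sequence: the blind forecast that C5-C2 would change before N6-C8 along the path has the numbers leaning in its favour: they put C5-C2 ahead, though not by enough on every measure for a firm call. On the shape of the profile, the forecast that the path would run in two stages does not hold: the path has a single stage. What remains is to look at the same two distances close to the product end, where the ring is all but drawn. There, 95% into the stretch of the path in which the bonds change, the electronic energy at B3LYP-D3(BJ)/def2-SVP in the gas phase stands at 12.0 kcal/mol above the complex of the two partners; C5-C2 is 1.57 Å long (bond order 0.96), N6-C8 is 1.75 Å long (0.85).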